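`CC(C)(C)[N:1]=[N+:7]=[N-:4].C[C:6]#[C:3]Br>>CC(C)(C)[n:1]1[n:7][n:4][c:3](Br)[c:6]1C`

`FC(F)(F)c1cccc([N:1]=[N+:7]=[N-:4])c1.C[C:6]#[C:3]Br>>C[c:6]1[n:1](-c2cccc(C(F)(F)F)c2)[n:7][n:4][c:3]1Br`

The two reactions drawn here belong to one class: read from left to right, each is a 1,3-dipolar cycloaddition of an azide to an alkyne.

The single change between the two structures is the group on N1: the tert-butyl member has a tert-butyl group there, and the 3-(trifluoromethyl)phenyl member has a 3-(trifluoromethyl)phenyl group. Everything else in the two starting pairs is shared. Each azide is a chain of three nitrogens, N1, N7 and N4, drawn with a positive charge on N7 and a negative charge on N4. The partner in both reactions is a small alkyne: C6 carries a methyl group, C3 carries a bromine atom, and a triple bond joins the two carbons. Two new bonds form, N1-C6 and N4-C3, each joining an end nitrogen of the azide to an alkyne carbon. No bond breaks: N7 stays between N1 and N4, C6 stays joined to C3, and the five atoms close into a ring. The changed group sits directly on N1, one of the two nitrogens that forms a new bond. In the tert-butyl member, N1 is bonded to a carbon that carries three methyl groups. In the 3-(trifluoromethyl)phenyl member, N1 is bonded to a carbon of a benzene ring, and the trifluoromethyl group stands meta to that carbon. Each product is a five-membered triazole, with the changed group on N1, the methyl group on C6 and the bromine atom on C3.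

One set of geometries, from B3LYP-D3(BJ)/def2-SVP, serves both kinds of energy, and the harmonic frequencies come from there too; for either member a barrier is the height above the separated molecules; two barriers that lie 1.0 kcal/mol or less apart count as too close to call; the level B3LYP-D3(BJ)/def2-SVP and the gas phase apply to every barrier here; 298.15 K and 1 atm, ideal gas, are the conditions of the free energies; two freely moving molecules have become one body at the saddle point, which trades translation and rotation for vibration, and the free energy counts this trade where the electronic energy does not.

The tert-butyl member's barrier stands at 17.6 kcal/mol and the 3-(trifluoromethyl)phenyl member's at 15.8 kcal/mol in electronic energy; between the two lies a gap of 1.8 kcal/mol, the 3-(trifluoromethyl)phenyl member being the lower.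

In free energy one finds a barrier of 29.8 kcal/mol for the tert-butyl member and of 28.3 kcal/mol for the 3-(trifluoromethyl)phenyl member; the 3-(trifluoromethyl)phenyl member's is the lower by 1.5 kcal/mol.

The barriers move by +12.2 kcal/mol for the tert-butyl member and by +12.5 kcal/mol for the 3-(trifluoromethyl)phenyl member between electronic energy and free energy; the 3-(trifluoromethyl)phenyl member's barrier less the tert-butyl member's makes a gap of -1.8 kcal/mol before the change and of -1.5 kcal/mol after, a move of 0.3 kcal/mol.

With 510 pairs of 385 reactions of this class counted, 12.4 kcal/mol is the median size of a barrier's move and 0.5 kcal/mol that of a gap's; eight of ten gaps move by 1.0 kcal/mol or less; of the 267 pairs whose gap is called in electronic energy, the order in free energy is the same in 201, the reverse in 3 and too close to call in 63; the count takes in this pair too.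

Turning to a further pair of the class, the gap in electronic energy carries over to free energy as it is, within 1.0 kcal/mol in eight cases of ten; the barriers themselves move at least twice as far: 12.4 kcal/mol in the median against 0.5 kcal/mol; the 1.0 kcal/mol comes from the spread of the gaps' moves and says nothing of the error of the harmonic treatment.

Worked on this pair: a move of 0.3 kcal/mol, within the allowance of 1.0 kcal/mol; and the order stands: the lower barrier is the 3-(trifluoromethyl)phenyl member's in electronic energy and in free energy.

How often such an estimate holds was counted on some computed cases of the class; for further cases it may hold less often.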